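Notes to self on the ring closure of `C/[C:8](O)=[C:5](O)/[N:3]=[CH:6]/N` to `C[C:8]1(O)[CH:6](N)[N:3]=[C:5]1O`.

Start with what sits where. C8 carries a methyl group and a hydroxyl group and is doubly bonded to C5. C5 carries a hydroxyl group of its own and is singly bonded to N3. N3 is doubly bonded to C6, and C6 bears one hydrogen and an amino group. So the reacting atoms make a chain, C8, C5, N3, C6, with two double bonds and a single bond between them.

In the product the two chain ends are joined: C8-C6 forms. C5-C8 drops to a single bond, C5-N3 rises to a double bond, and C6-N3 drops to a single bond. The product as drawn is a four-membered ring in which C8 keeps its methyl and hydroxyl groups and C6 keeps its amino group. At the saddle point the reacting atoms form a ring of four atoms.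

The saddle point and the minima on both sides of it were optimised at B3LYP-D3(BJ)/def2-SVP in the gas phase. The other levels are single points on those geometries.

Questions to keep open. How high is the barrier at the level of the geometries? What do the other two levels give for it? What does the dispersion term do to it?

Convention before any energy: unless something else is named, an energy here is an electronic energy at B3LYP-D3(BJ)/def2-SVP in the gas phase, and a barrier is counted from the minimum at the reactant end of the path.

For the closure of the chain, on the geometries optimised at B3LYP-D3(BJ)/def2-SVP, the saddle point's and those of the minima on both sides, the barrier in electronic energy above the minimum at the reactant end of the path in the gas phase comes to 37.7 kcal/mol at B3LYP-D3(BJ)/def2-SVP, 38.4 kcal/mol at B3LYP/def2-SVP and 36.7 kcal/mol at M06-2X/def2-TZVP.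

Now the reaction energies, in the same order of levels. At the level of the geometries the calculation finds a reaction energy in electronic energy between the minima at the two ends of the path at B3LYP-D3(BJ)/def2-SVP in the gas phase that comes to 12.7 kcal/mol. With the dispersion term left off there is a reaction energy in electronic energy between the minima at the two ends of the path at B3LYP/def2-SVP//B3LYP-D3(BJ)/def2-SVP in the gas phase that comes to 13.6 kcal/mol. The third level has a reaction energy in electronic energy between the minima at the two ends of the path at M06-2X/def2-TZVP//B3LYP-D3(BJ)/def2-SVP in the gas phase that comes to 7.6 kcal/mol.

Then the shifts in the barrier. As for the dispersion term, at B3LYP-D3(BJ)/def2-SVP, in electronic energy, the D3(BJ) dispersion term moves the barrier, counted from the minimum at the reactant end of the path, by 0.7 kcal/mol, which counts as about the same. As for the third level, set against B3LYP-D3(BJ)/def2-SVP, M06-2X/def2-TZVP//B3LYP-D3(BJ)/def2-SVP moves the barrier, counted from the minimum at the reactant end of the path, by 0.9 kcal/mol, which counts as about the same, both in electronic energy in the gas phase.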